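Groups at the reacting atoms, read off `N/[CH:6]=[CH:3]\O.C=[CH:9][NH:1]N>>C=[CH:9][C@H:6](N)[C@H:3](O)[NH:1]N`: on the left, C6 carries an amino group and C3 a hydroxyl group, one at each end of a carbon-carbon double bond, and each of these two carbons has one hydrogen; in the partner, C9 is the inner carbon of a vinyl group and is bonded to N1, which carries a hydrogen and a terminal amino group. The steps of one class all share one pattern of changing bonds between the same elements; in this step a carbon-carbon bond forms, a carbon-nitrogen bond forms, a carbon-nitrogen bond breaks and a carbon-carbon double bond becomes a single bond; the members are steps that start from two molecules, taken from a public data set and computed anew. The class takes in which changing bonds share an atom and leaves out all else in a structure; in size the members go up to 10 non-hydrogen atoms. The first molecule is an enol with an amino group on its other alkene carbon, and as drawn the amino and hydroxyl groups stand on the same side of the double bond. The second molecule is vinylhydrazine. Its N1-C9 bond is the one that breaks. C9-C6 forms, and N1-C3 forms. The two new bonds sit at the two ends of the old double bond, and C3-C6 drops to a single bond. Atoms C9 and N1 each appear in two of these changes. At the saddle point the reacting atoms C9, C6, C3 and N1 form a ring of four atoms. The product is one open chain. C6 now bears the amino group, the vinyl group and a hydrogen, and C3 bears the hydroxyl group, the hydrazine unit through N1 and a hydrogen. Both are stereocentres with a defined configuration as drawn. One level throughout, B3LYP-D3(BJ)/def2-SVP, geometries and harmonic frequencies included; 298.15 K, ideal gases at 1 atm each; in this class two molecules meet at the saddle point; each barrier is taken from the separated molecules. To the electronic barrier are added the changes in zero-point energy and thermal enthalpy and the entropy term, which is minus the temperature times the change in entropy. In electronic energy the barrier is 52.5 kcal/mol, in free energy 67.2 kcal/mol: this step's correction comes to +14.7 kcal/mol. Two molecules become one unit at the saddle point, so free motion turns into vibration: the entropy term alone comes to +14.6 kcal/mol. Counted over 210 of the class's steps, the correction has a median of +14.1 kcal/mol; the middle four fifths reach from +12.6 kcal/mol to +15.5 kcal/mol; the step told here lies inside that range. On a further step of the class add 14.1 kcal/mol to the electronic barrier and keep a margin of 1.5 kcal/mol: that held in at least four of five counted steps. This step's own sum, 66.6 kcal/mol, misses the computed 67.2 kcal/mol by 0.6 kcal/mol: inside the margin.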